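Note to self, the step as drawn: `c1cc[n:5]c(C2CC2)c1.C[C:4]1(C(F)(F)F)[O:3][O:1]1>>c1cc[n+:5]([O-:3])c(C2CC2)c1.C[C:4](C(F)(F)F)=[O:1]`.

The forecaster pictured the nitrogen lone pair attacking O3 along the O3-O1 axis, as a substitution at oxygen that would push O1 out. As drawn, from left to right, this step is an oxidation of a pyridine at nitrogen to its N-oxide by a dioxirane. Partner A is `c1ccc(C2CC2)[n:5]c1`, which bears N5, and partner B is `C[C:4]1(C(F)(F)F)[O:3][O:1]1`, which bears O1, O3 and C4.

Reading the drawings: partner A is a six-membered ring with a cyclopropyl group on the carbon next to the ring nitrogen. Partner B is a three-membered ring of one carbon and two oxygens, with a methyl group and a trifluoromethyl group on the carbon. N5-O3 forms, O3-O1 and O3-C4 break, and O1-C4 rises to a double bond.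

Back to the forecast. The forecaster reasoned that opening the ring and gaining a carbonyl double bond should release a large amount of energy. It concluded that the transition state should come early.

For the barrier, the trifluoromethyl group on C4 was thought to pull electron density from the ring. That should make O3 a stronger electrophile and weaken O3-O1, which should lower the barrier. The forecaster thought N5 a moderately good nucleophile. The cyclopropyl group next to N5 should help slightly as a weak donor. It should also hinder the approach to N5 a little, and the reagent should do the same. The forecaster concluded that this hindrance should partly offset the electronic gain. From these opposing effects it inferred a value for the barrier.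

The forecaster expected N5-O3 to be still long at the transition state. It reasoned that an early substitution at oxygen need not bring the nucleophile close before O3-O1 gives way. The forecaster expected O3-C4 to stay essentially intact there and only marginally stretched from its ring value. It reasoned that the collapse to the ketone should come after the oxygen-oxygen cleavage.

Now the calculation. For the energies, the level is ωB97M-V/def2-TZVP//B3LYP-D3(BJ)/def2-SVP in the gas phase, the energies are given in electronic energy and a barrier is counted from the separated molecules, unless something else is named. The step comes out with a 13.2 kcal/mol barrier above the separated molecules, in electronic energy at ωB97M-V/def2-TZVP//B3LYP-D3(BJ)/def2-SVP in the gas phase. The blind forecast of 13.0 kcal/mol for the barrier in electronic energy above the separated molecules at ωB97M-V/def2-TZVP//B3LYP-D3(BJ)/def2-SVP in the gas phase was 0.2 kcal/mol too low, which counts as a hit. Across the whole step the calculation has a reaction energy of -26.2 kcal/mol between the separate, relaxed molecules of the two sides, in electronic energy at ωB97M-V/def2-TZVP//B3LYP-D3(BJ)/def2-SVP in the gas phase.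

Next, what the transition state costs each partner: the electronic distortion energy of partner A at B3LYP-D3(BJ)/def2-SVP in the gas phase, 4.4 kcal/mol, is smaller than that of partner B, 27.6 kcal/mol. Set against that stands an electronic interaction energy of -31.4 kcal/mol between the two distorted partners at the transition state at B3LYP-D3(BJ)/def2-SVP in the gas phase.

For the electronic side of the encounter, the charges are IAO charges and the bond orders are of Wiberg's kind, in the IAO basis, at B3LYP-D3(BJ)/def2-SVP. On the flow of charge, partner A has given up 0.47 e of charge at the transition state, and partner B has taken up 0.47 e of charge at the transition state. Between the frontier orbitals, the gap from the HOMO of partner A to the LUMO of partner B at B3LYP-D3(BJ)/def2-SVP, 5.3 eV, is smaller than the gap from the HOMO of partner B to the LUMO of partner A at B3LYP-D3(BJ)/def2-SVP, 7.5 eV.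

What does the path look like? The path has a single stage, and its transition state has a single imaginary frequency of 295i cm-1. Looking at what moves in that mode, of the stretching of the three forming and breaking bonds in the imaginary mode, N5-O3 makes up 52%. On the ring side, of the stretching of the three forming and breaking bonds in the imaginary mode, O3-O1 makes up 40%, and of the stretching of the three forming and breaking bonds in the imaginary mode, O3-C4 makes up 8%.

Now the geometry, bond by bond. For the new bond the reference is N5-O3 at 1.28 Å at the product end of the path. The optimised structure has N5-O3 at 1.86 Å at the transition state. The forecast of 1.98 Å for N5-O3 was 0.12 Å too long, which counts as a hit.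

The ring of partner B has O3-C4 at 1.37 Å at the reactant end of the path. The computed geometry shows O3-C4 at 1.44 Å at the transition state. The forecast of 1.45 Å for O3-C4 was 0.01 Å too long, which counts as a hit.

For the remaining ring bond the path runs from O3-O1 at 1.51 Å at the reactant end of the path to O3-O1 at 1.90 Å at the transition state.

How far has each bond come? N5-O3 stands at 37% of its change in bond order. O3-O1 stands at 51% of its change in bond order, and O3-C4 stands at 10% of its change in bond order. N5-O3 is further along than O3-C4 at the transition state, and O3-O1 is further along than O3-C4 at the transition state. In bond orders, the structure has an N5-O3 bond order of 0.46 at the transition state and an O1-C4 bond order of 1.13. On the two ring bonds, the bond order of O3-O1 at the transition state, 0.48, is smaller than that of O3-C4, 0.85. Along the path O3-O1 changes before O3-C4. The three bonds combine to a synchronicity of 0.66 at the transition state. On average the three forming and breaking bonds stand at 33% of their change in bond order at the transition state. The blind forecast that the transition state would be early holds: the transition state is early.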